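How high is the barrier of this single step?

`N1C(=C([C:3](=[CH2:2])[O:1][CH2:5][CH:7]=[CH2:4])[C@@H](Sc2c1cccc2)c1ccc(Cl)cc1)C>>[CH2:5]=[CH:7][CH2:4][CH2:2][C:3](=[O:1])C1=C(C)Nc2ccccc2S[C@H]1c1ccc(cc1)Cl`

The drawing shows a Claisen rearrangement of an allyl enol ether.

What does the drawing demand? In the reactant, O1 is bonded to C3 and to C5. C2 is the methylene end of a double bond to C3. C5 carries C7, and C7 is doubly bonded to C4, a second methylene end. In the product, C4-C2 forms and C5-O1 breaks. The drawn double bonds change places as well: C3-C2 becomes single, O1-C3 rises to a double bond, C7-C5 turns into a double bond, and C4-C7 drops to a single bond.

What stands beside the reacting atoms? C3 sits on a ring carbon. That carbon is doubly bonded to a ring carbon with a methyl group, and singly bonded to a ring carbon with a chlorophenyl group. The ring has seven atoms, sulfur and nitrogen among them, and a benzene ring is fused to it.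

How far apart are C4 and C2 in the transition structure, and how stretched is C5-O1? The saddle point shows C4-C2 of length 2.18 Å and C5-O1 at 1.82 Å at the saddle. For comparison, the two single bonds stand as C5-O1 at 1.43 Å at the reactant end of the path and C4-C2 at 1.54 Å in the path's last minimum.

Now the bonding itself: Wiberg bond orders are those of GFN2-xTB. What do the two bonds that form and break carry at the transition state? The optimised structure shows C4-C2 with a bond order of 0.36 at the transition state and C5-O1 with a bond order of 0.52.

And the bonds that change their order in the enol part and the allyl part? The enol part shows C3-C2 with a bond order of 1.45 alongside O1-C3 with a bond order of 1.30. The allyl part shows C7-C5 with a bond order of 1.33 alongside C4-C7 with a bond order of 1.55.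

What remains is the energy. For all that comes now, the scale is gas-phase electronic energy, from the minimum at the start of the path, where nothing else is named. The coordinates and energies come from a neural network potential named OrbMol v2. The calculation arrives at a barrier of 30.4 kcal/mol. The path started from a single starting conformer.

Where does the step finish? The computed balance of the step is a -22.5 kcal/mol reaction energy from start to end of the path. The potential imitates ωB97M-V in def2-TZVPD. The energy of the saddle point was lowered by three tenths of a kcal/mol, a shift fitted to DFT on steps of this kind.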